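`CC[C:3]#[N+:5][CH2-:9].C1COC([C:7]#[N:4])O1>>CC[C:3]1=[N:5][CH2:9][N:4]=[C:7]1C1OCCO1`

`[CH:3]#[N+:5][CH2-:9].C1COC([C:7]#[N:4])O1>>C1COC([C:7]2=[N:4][CH2:9][N:5]=[CH:3]2)O1`

The pair shown is made of two reactions of a single class: each time, from left to right as drawn, a 1,3-dipolar cycloaddition of a nitrile ylide to a cyano group.

One thing separates the two drawings: the group on C3, an ethyl group in the ethyl member and a hydrogen atom in the hydrogen member. The left-hand side of each reaction holds two molecules. One is the nitrile ylide, a chain of C3, N5 and C9, with a triple bond in its carbon-nitrogen part at C3, a formal plus charge on N5 and a formal minus charge on the methylene carbon C9. The other, common to both members, carries a cyano group, C7 and N4, on the carbon between the two oxygens of a five-membered ring. The right-hand side holds one molecule, with a new five-membered ring of C3, N5, C9, N4 and C7. Two bonds are new there: C3-C7 and C9-N4. No pair of atoms loses its bond altogether. C7-N4 is triple on the left and double on the right, the ylide's triple bond is likewise double on the right, and the formal charges are gone. The changed group stands directly on C3 on both sides, and C3 is an atom whose bonds change: at the end of the ylide chain on the left, in the new ring on the right.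

Either member's reaction energy is a difference between the separate, relaxed molecules of the two sides: right-hand side less left-hand side; reaction energies are ranked with their signs, the more negative being the lower, and not ranked at 1.0 kcal/mol or less apart; the level B3LYP-D3(BJ)/def2-SVP and electronic energy are common to the four reaction energies; the structures of reactants and products were optimised once, in the gas phase, and both media use them.

The ethyl member's reaction energy in the gas phase amounts to -68.2 kcal/mol, the hydrogen member's to -64.8 kcal/mol, so that the ethyl member lies 3.4 kcal/mol lower.

In a conductor-like polarizable continuum model of toluene, -67.0 kcal/mol is computed as the reaction energy of the ethyl member, -63.7 kcal/mol as that of the hydrogen member; the ethyl member's reaction energy is the lower of the two, by 3.3 kcal/mol.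

On paper, the hydrogen member's reaction forwards and the ethyl member's backwards add up to an exchange, whose energy is the hydrogen member's reaction energy less the ethyl member's.

The ethyl member's reaction energy shifts by +1.2 kcal/mol between the gas phase and the conductor-like model of toluene; the hydrogen member's shifts by +1.1 kcal/mol: the difference goes from +3.4 kcal/mol to +3.3 kcal/mol, a change of 0.1 kcal/mol.

For 42 counted pairs from 36 reactions of the class, signs aside, the median is 1.2 kcal/mol for a reaction energy's shift and 0.2 kcal/mol for a difference's change, and 0.8 kcal/mol bounds the change in eight pairs out of ten; a lower member can be named in the gas phase in 28 pairs: in the conductor-like model of toluene the same member is lower in 25, the other in none, and the call is too close in 3; this pair was itself counted for the class.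

For a pair of the class that was not counted, take the difference as it stands in the gas phase and use that value in the conductor-like model of toluene: eight pairs out of ten stay within 0.8 kcal/mol; the ranking is kept in 25 of 28 ranked pairs; single reaction energies are shifted at least twice as much, 1.2 kcal/mol against 0.2 kcal/mol in the median; whether the continuum model is right in itself, these counts do not say.

In this pair the difference changes by 0.1 kcal/mol, within the rule's 0.8 kcal/mol; and the ethyl member keeps the lower reaction energy from the gas phase to the conductor-like model of toluene.

How often such an estimate holds was counted on some computed cases of the class; for further cases it may hold less often.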